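`C[N-:7][N+:3]#[C:4]C(F)(F)F.CO/[CH:6]=[CH:9]/C`

Five atoms carry the change at the saddle point of this cycloaddition: C4, N3 and N7 of `C[N-:7][N+:3]#[C:4]C(F)(F)F`, and C6 and C9 of `CO/[CH:6]=[CH:9]/C`. As drawn, the whole reaction is `C[N-:7][N+:3]#[C:4]C(F)(F)F.CO/[CH:6]=[CH:9]/C>>CO[C@@H:6]1[C:4](C(F)(F)F)=[N:3][N:7](C)[C@H:9]1C`. C4 bears the trifluoromethyl group and N7 a methyl group; in the alkene, C6 bears the methoxy group and C9 a methyl group. Two new bonds appear, C4-C6 forms and N7-C9 forms. C4-N3, drawn triple in the reactant, is drawn double in `CO[C@@H:6]1[C:4](C(F)(F)F)=[N:3][N:7](C)[C@H:9]1C`, and C6-C9 drops to a single bond.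

The saddle point and the minima on both sides were optimised at B3LYP-D3(BJ)/def2-SVP; each of the two remaining levels enters as a single point on those structures. Two questions are open for this case. How high is the barrier at the level of the geometries? And by how much does the number differ when the energy is evaluated at each of the two remaining levels?

A convention comes before any energy: what follows is electronic energy at B3LYP-D3(BJ)/def2-SVP in the gas phase wherever nothing else is named, with each barrier counted from the separated molecules. At the geometry's own level the calculation finds a 3.6 kcal/mol barrier in electronic energy above the separated molecules at B3LYP-D3(BJ)/def2-SVP in the gas phase. The product side lies at a -66.3 kcal/mol reaction energy in electronic energy between the separate, relaxed molecules of the two sides at B3LYP-D3(BJ)/def2-SVP in the gas phase.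

The next level in the series gives a 6.9 kcal/mol barrier in electronic energy above the separated molecules at B3LYP-D3(BJ)/def2-TZVP//B3LYP-D3(BJ)/def2-SVP in the gas phase. As for the shift, set against B3LYP-D3(BJ)/def2-SVP, B3LYP-D3(BJ)/def2-TZVP//B3LYP-D3(BJ)/def2-SVP raises the barrier, counted from the separated molecules, by 3.4 kcal/mol, both in electronic energy in the gas phase. For the reaction as a whole the single points yield a -58.3 kcal/mol reaction energy in electronic energy between the separate, relaxed molecules of the two sides at B3LYP-D3(BJ)/def2-TZVP//B3LYP-D3(BJ)/def2-SVP in the gas phase.

The third level returns an 8.8 kcal/mol barrier in electronic energy above the separated molecules at ωB97M-V/def2-TZVP//B3LYP-D3(BJ)/def2-SVP in the gas phase. Its companion value for the products is a -70.8 kcal/mol reaction energy in electronic energy between the separate, relaxed molecules of the two sides at ωB97M-V/def2-TZVP//B3LYP-D3(BJ)/def2-SVP in the gas phase. For this one saddle point, set against B3LYP-D3(BJ)/def2-SVP, ωB97M-V/def2-TZVP//B3LYP-D3(BJ)/def2-SVP raises the barrier, counted from the separated molecules, by 5.2 kcal/mol, both in electronic energy in the gas phase.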